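`[CH:2]#[CH:7].C1COC([S:3][OH:5])O1`

Let us begin with what stands around the reacting atoms. One partner is an alkyne, C2 and C7, with one hydrogen on each carbon and nothing else attached. The other carries a sulfur, S3, with O5 on it and H5 on O5. On its other side, S3 is attached to a ring carbon that stands between the two oxygens of a five-membered ring. Here is the reaction as drawn: `[CH:2]#[CH:7].C1COC([S:3][OH:5])O1>>C1COC([S@:3]([CH:7]=[CH2:2])=[O:5])O1`.

Reading across, we see that C2-H5 and C7-S3 are new bonds and that O5-H5 is lost. C2-C7 is drawn as a triple bond on the left and as a double bond on the right, and S3-O5 goes from a single to a double bond. The ring with its two oxygens is drawn alike on both sides.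

The step drawn here, read from left to right, is a syn addition of a sulfenic acid to an alkyne over five centres, giving the vinyl sulfoxide.

We take the saddle point and the minima on both sides as optimised at B3LYP-D3(BJ)/def2-SVP in gas phase, and every other level here is a single point on those structures. How high is the barrier at the level of the geometry? What is the reaction energy there? And how far do both numbers differ from level to level?

What follows is electronic energy at B3LYP-D3(BJ)/def2-SVP in the gas phase, with each barrier counted from the separated molecules, wherever nothing else is named. We write at the top of the board a barrier of 8.9 kcal/mol at B3LYP-D3(BJ)/def2-SVP in the gas phase, in electronic energy, above the separated molecules. Beneath it goes a -28.1 kcal/mol reaction energy at B3LYP-D3(BJ)/def2-SVP in the gas phase, in electronic energy, between the separate, relaxed molecules of the two sides.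

What barrier does the next level assign to these same structures? We put down a barrier of 12.9 kcal/mol at B3LYP/6-31G(d)//B3LYP-D3(BJ)/def2-SVP in the gas phase, in electronic energy, above the separated molecules. Its partner on the board is a -27.7 kcal/mol reaction energy at B3LYP/6-31G(d)//B3LYP-D3(BJ)/def2-SVP in the gas phase, in electronic energy, between the separate, relaxed molecules of the two sides. From B3LYP-D3(BJ)/def2-SVP to B3LYP/6-31G(d)//B3LYP-D3(BJ)/def2-SVP the barrier, counted from the separated molecules, rises by 4.0 kcal/mol; both barriers are in electronic energy in the gas phase.

The other four levels all carry one basis set, and we take them one functional after another. The calculation assigns a barrier of 6.6 kcal/mol at PBE0-D3(BJ)/def2-TZVP//B3LYP-D3(BJ)/def2-SVP in the gas phase, in electronic energy, above the separated molecules. Alongside stands a -37.6 kcal/mol reaction energy at PBE0-D3(BJ)/def2-TZVP//B3LYP-D3(BJ)/def2-SVP in the gas phase, in electronic energy, between the separate, relaxed molecules of the two sides. From B3LYP-D3(BJ)/def2-SVP to PBE0-D3(BJ)/def2-TZVP//B3LYP-D3(BJ)/def2-SVP the barrier, counted from the separated molecules, falls by 2.3 kcal/mol; both barriers are in electronic energy in the gas phase.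

Now the next name in the column. Here we have a barrier of 14.9 kcal/mol at M06-2X/def2-TZVP//B3LYP-D3(BJ)/def2-SVP in the gas phase, in electronic energy, above the separated molecules. The right-hand entry is a -28.4 kcal/mol reaction energy at M06-2X/def2-TZVP//B3LYP-D3(BJ)/def2-SVP in the gas phase, in electronic energy, between the separate, relaxed molecules of the two sides. From B3LYP-D3(BJ)/def2-SVP to M06-2X/def2-TZVP//B3LYP-D3(BJ)/def2-SVP the barrier, counted from the separated molecules, rises by 6.0 kcal/mol; both barriers are in electronic energy in the gas phase.

The last two levels carry related names, and we write them as a pair. The first of them has a barrier of 14.1 kcal/mol at ωB97X-D/def2-TZVP//B3LYP-D3(BJ)/def2-SVP in the gas phase, in electronic energy, above the separated molecules. It comes with a -32.4 kcal/mol reaction energy at ωB97X-D/def2-TZVP//B3LYP-D3(BJ)/def2-SVP in the gas phase, in electronic energy, between the separate, relaxed molecules of the two sides. From B3LYP-D3(BJ)/def2-SVP to ωB97X-D/def2-TZVP//B3LYP-D3(BJ)/def2-SVP the barrier, counted from the separated molecules, rises by 5.2 kcal/mol; both barriers are in electronic energy in the gas phase.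

The final row of the board holds a barrier of 14.6 kcal/mol at ωB97M-V/def2-TZVP//B3LYP-D3(BJ)/def2-SVP in the gas phase, in electronic energy, above the separated molecules. Next to it we note a -30.2 kcal/mol reaction energy at ωB97M-V/def2-TZVP//B3LYP-D3(BJ)/def2-SVP in the gas phase, in electronic energy, between the separate, relaxed molecules of the two sides. From B3LYP-D3(BJ)/def2-SVP to ωB97M-V/def2-TZVP//B3LYP-D3(BJ)/def2-SVP the barrier, counted from the separated molecules, rises by 5.7 kcal/mol; both barriers are in electronic energy in the gas phase.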